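`c1cc(-c2ncco2)cc([C:9]2=[CH:5][C:3](=[O:7])[C:8](=[O:4])[O:10]2)c1`

Look at what sits around C8 in this reaction: `c1cc(-c2ncco2)cc([C:9]2=[CH:5][C:3](=[O:7])[C:8](=[O:4])[O:10]2)c1>>c1cc(-c2ncco2)cc([C:9]([CH:5]=[C:3]=[O:7])=[O:10])c1.[C-:8]#[O+:4]`. The reactant holds a five-membered ring. Atom C8 carries O4 as a carbonyl oxygen and is bonded to C3 and to the ring oxygen O10. Its neighbour C3 carries O7 as a second carbonyl oxygen and is bonded to C5. On the other side of O10 stands C9, which bears the aryl group and a double bond to C5. Two bonds break at C8: O10-C8 and C8-C3. As drawn, from left to right, this step is a loss of carbon monoxide from a furan-2,3-dione to an alpha-oxoketene.

What would you expect from these structures? The forecaster pictured one passage through a single transition state. It reasoned that O10-C8 should lead and that C8-C3 should lag. Stretching O10-C8 should push electron density onto O10. That density should be relayed through C9 and C5 toward O7. The aryl group on C9 should stabilise this delocalisation further. C8 should meanwhile take on the electronic shape of departing carbon monoxide. The forecaster argued that breaking C8-C3 ahead of O10-C8 would leave a poorly stabilised fragment at C3. The forecaster judged that the two adjacent carbonyls would repel each other and that this repulsion would lighten the barrier. The forecaster concluded that the transition state would sit midway, since the bond stretching would have to be paid for before the ketene conjugation was established.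

Now you can follow the path. For the numbers that come, energies are given in electronic energy at B3LYP-D3(BJ)/def2-SVP in the gas phase, unless something else is named, and a barrier is counted from the minimum at the reactant end of the path. Throughout, bond orders are Wiberg bond orders in the IAO basis and charges are IAO charges.

How does the path run overall? The blind forecast that the path would run in one stage holds: the path has a single stage.

Put your eye on the distances from C8 to O10 and to C3. At 2% of the stretch of the path in which the bonds change the electronic energy at B3LYP-D3(BJ)/def2-SVP in the gas phase is 5.5 kcal/mol above the minimum at the reactant end of the path, with O10-C8 at 1.48 Å (bond order 0.88), C8-C3 at 1.62 Å (0.83).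

How high is the climb? The calculation arrives at a barrier in electronic energy above the minimum at the reactant end of the path at ωB97M-V/def2-TZVP//B3LYP-D3(BJ)/def2-SVP in the gas phase that comes to 27.9 kcal/mol, beside a barrier in electronic energy above the minimum at the reactant end of the path at B3LYP-D3(BJ)/def2-SVP in the gas phase that comes to 28.1 kcal/mol. The blind forecast of 28.0 kcal/mol for the barrier in electronic energy above the minimum at the reactant end of the path at B3LYP-D3(BJ)/def2-SVP in the gas phase lies 0.1 kcal/mol under the calculated value and counts as a hit.

Where does the transition state lie? The transition state comes at 49% of the stretch of the path in which the bonds change. The blind forecast that the transition state would be central does not hold: judged by how far the bond changes have come at the transition state, 67% on average (under 40% early, over 60% late), the transition state is late; the per cent of the stretch says where it lies on the way, which is another measure.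

Do the two bonds change together or one after the other? The blind forecast that O10-C8 would change before C8-C3 along the path holds: along the path C8-C3 lags behind O10-C8. In numbers, O10-C8 reaches half of its change at 26% of the stretch of the path in which the bonds change, and C8-C3 reaches half of its change at 43% of that stretch.

Now return to C8 and its two neighbours, O10 and C3. At 50% of the stretch of the path in which the bonds change the electronic energy at B3LYP-D3(BJ)/def2-SVP in the gas phase is 28.1 kcal/mol above the minimum at the reactant end of the path, with O10-C8 at 2.08 Å (bond order 0.24), C8-C3 at 2.09 Å (0.35).

The point at 50% of that stretch is not the path's end: its energy stands 9.5 kcal/mol above the minimum at the product end of the path. For the whole step the calculation gives an 18.6 kcal/mol reaction energy in electronic energy between the minima at the two ends of the path at B3LYP-D3(BJ)/def2-SVP in the gas phase.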